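In the reaction `CC(=O)[C:11]1=[CH:6][CH2:7][CH:9]=[C:10](C)[CH2:1]1>>CC(=O)[c:11]1[cH:6][cH:7][cH:9][c:10](C)[cH:1]1.[H][H]`, an acetyl group on C11 and a methyl group on C10 flank the reacting carbon C1, while the reacting carbon C7 bears hydrogens alone. The step drawn here, read from left to right, is a loss of dihydrogen from a cyclohexa-1,4-diene to an arene. The left side is one molecule, `CC(=O)[C:11]1=[CH:6][CH2:7][CH:9]=[C:10](C)[CH2:1]1`: a six-membered carbon ring carrying the acetyl and methyl groups. In that ring, C6-C11 and C10-C9 are the double bonds, and C1 and C7 are the two methylene carbons, standing opposite each other. The right side holds two molecules. One is `CC(=O)[c:11]1[cH:6][cH:7][cH:9][c:10](C)[cH:1]1`, a ketone in which the acetyl and methyl groups stand on an arene ring. The other is `[H][H]`, dihydrogen, whose two atoms are H1, bonded to C1 on the left, and H7, bonded to C7 on the left. The new bond on the product side is H7-H1. Gone from the product side are C1-H1 and H7-C7. The ring bonds C7-C6, C7-C9, C11-C1 and C1-C10, drawn single on the left, gain double-bond character in the arene ring, and C6-C11 and C10-C9 become bonds of that same ring. Geometries, harmonic frequencies and energies are all computed at B3LYP-D3(BJ)/def2-SVP in the gas phase; a reaction energy here is the product side's energy less the reactant side's, taken between the separate, relaxed molecules of the two sides; throughout this class one molecule becomes two; each species counts as an ideal gas at 1 atm, 298.15 K. A correction of -14.6 kcal/mol leads from this step's reaction energy of 1.0 kcal/mol in electronic energy to -13.6 kcal/mol in free energy. The entropy term alone comes to -8.9 kcal/mol: two molecules move and turn freely where one did, and what was vibration is now free motion; the rest of the correction, -5.7 kcal/mol, is zero-point energy and thermal enthalpy. Class aside, over 8,144 computed steps in which one molecule becomes two, none larger than 24 non-hydrogen atoms, the correction has a median of -15.1 kcal/mol, and four in five lie between -17.1 kcal/mol and -13.3 kcal/mol; for a step whose class is not counted, that gives: electronic reaction energy less 15.1 kcal/mol, margin 2.0 kcal/mol. That margin comes from the steps counted, most of which lose a small molecule, and does not hold for every class: many steps that split a molecule take off about 18 kcal/mol. In this class by itself 117 steps are counted: a median correction of -13.8 kcal/mol, with four in five from -15.3 kcal/mol to -13.3 kcal/mol; the step told here stands inside that range. The finer rule puts the reaction energy in free energy of a further step of the class at its electronic reaction energy less 13.8 kcal/mol, margin 1.5 kcal/mol, as far as that range reaches from the median; such a margin covers the correction alone and says nothing of how accurate either reaction energy is. For this step the count of molecules alone leads to -14.1 kcal/mol, the calculation to -13.6 kcal/mol: a gap of 0.5 kcal/mol, inside the count's margin of 2.0 kcal/mol. With the class's median instead, 1.0 kcal/mol less 13.8 kcal/mol makes -12.8 kcal/mol, 0.8 kcal/mol away from the computed -13.6 kcal/mol, inside the class's margin of 1.5 kcal/mol; here the coarser rule comes nearer.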